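From `C/[C:9](O)=[C:4](\N)[N:8]=[C:5]=O>>C[C:9]1(O)[C:5](=O)[N:8]=[C:4]1N`, the bonds to make or rework are C9-C5, C4-C9, C4-N8 and N8-C5. This step is classed by the bonds that change in it: a carbon-carbon bond forms, a carbon-nitrogen single bond becomes a double bond, a carbon-carbon double bond becomes a single bond and a carbon-nitrogen double bond becomes a single bond; the other members are steps that start from one molecule, taken from a public data set and computed anew, that share this pattern. For the class it counts which bonds change and which of them share an atom, nothing else in the molecule; no member has more than 10 non-hydrogen atoms.

The reactant is an open chain built around the carbon-carbon double bond C4-C9. C9 carries a methyl group and a hydroxyl group. C4 carries an amino group and N8, and the drawing puts the methyl group and the amino group on the same side of that double bond, with the hydroxyl group and N8 on the other side. N8 is the nitrogen of an isocyanate group: it is double-bonded to C5, and C5 is double-bonded to its oxygen. C9 and C5 have no bond between them in the reactant; they are the two ends of the run C9, C4, N8, C5. In this step C9-C5 forms, C4-C9 drops to a single bond, C4-N8 rises to a double bond and N8-C5 drops to a single bond. At the saddle point the reacting atoms form a ring of four atoms. New in the product is a four-membered ring, closed by the C9-C5 bond: C9 now bears the methyl group, the hydroxyl group, C4 and C5; C5 is a carbonyl carbon between C9 and N8; C4 bears the amino group and a double bond to N8.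

Both barriers are electronic energies in the gas phase, counted from the minimum at the reactant end of the path, on geometries from B3LYP-D3(BJ)/def2-SVP. 36.8 kcal/mol at B3LYP-D3(BJ)/def2-SVP, 33.9 kcal/mol at ωB97M-V/def2-TZVP: this step's barrier moves by -2.9 kcal/mol between the two. Over 289 steps of the class, computed alike, that change has a median of -0.8 kcal/mol; its middle eight tenths run from -3.4 kcal/mol to +0.7 kcal/mol: this step lies inside that span. Here the allowance outweighs the class's median move, -0.8 kcal/mol; for a next step of this class computed alike, add the class's median to its barrier at B3LYP-D3(BJ)/def2-SVP and allow 2.6 kcal/mol either way for the barrier at ωB97M-V/def2-TZVP: the sum lay that near in eight of ten or more of the steps counted. If nothing is added, this step's barrier at B3LYP-D3(BJ)/def2-SVP is 2.9 kcal/mol off the one at ωB97M-V/def2-TZVP; adding the median gives 36.0 kcal/mol and leaves 2.1 kcal/mol: within the allowance. This step belongs to the 289 steps counted.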